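Two bonds have to be made in `C[Si](C)(C)[N:6]=[N+:4]=[N-:3].NC(=O)[CH:7]=[CH2:8]>>C[Si](C)(C)[N:6]1[N:4]=[N:3][CH2:8][C@H:7]1C(N)=O`: N6-C7 and N3-C8. No bond breaks outright as drawn. N6-N4 drops to a single bond, and C7-C8 drops to a single bond. On the left stands a silyl azide. N6 carries the trimethylsilyl group and is joined through N4, which bears the formal positive charge, to N3, which bears the formal negative charge. The three nitrogens make an unbranched chain, with a double bond drawn between each pair of neighbours. The partner is acrylamide, whose carbon-carbon double bond joins C7, the carbon that carries the amide group, to C8, a methylene end with no substituent. The two ends of the nitrogen chain take up the two ends of that double bond, and N4 stays in the middle, bonded to no carbon. The pairing as drawn is specific: N6, the nitrogen with the silyl group, goes to C7, and N3 goes to C8. The product is a five-membered ring that runs N6, N4, N3, C8, C7. In it the formal charges are gone: N6 has three single bonds, to silicon, N4 and C7, while N4 and N3 are joined by a double bond. C7 is a stereocentre as drawn, and it keeps the amide group. Every atom of both partners is still present in the product. What a drawing leaves open is the height of the saddle point on the way to this ring.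

No structure was relaxed in a solvent: each number there rests on single points at the gas-phase geometries and is set against the gas phase; energies are electronic, at B3LYP-D3(BJ)/def2-SVP, the barrier counted from the complex of the two partners; 0.5 kcal/mol or less counts as about the same. For the closure of the ring the calculation gives a barrier of 21.7 kcal/mol in the gas phase. At that saddle point the reacting atoms N6, N4, N3, C8 and C7 form a ring of five atoms, and the amide carbonyl group is s-trans to the reacting C7-C8 double bond. The conductor-like model lowers the barrier by 0.5 kcal/mol in acetonitrile and lowers it by 0.2 kcal/mol in toluene: both count as about the same as in the gas phase. SMD lowers the barrier by 1.1 kcal/mol in acetonitrile and lowers it by 0.9 kcal/mol in toluene. For toluene SMD leaves the barrier 0.7 kcal/mol below the conductor-like model's, the larger of the two gaps between the models. Charges are IAO charges. The labelled atoms are the three nitrogens N6, N4 and N3 of the azide chain and the two alkene carbons C7 and C8: N6-C7 and N3-C8 form, N6-N4 and C7-C8 each drop to a single bond, and N4-N3 is drawn as a double bond on both sides. Signs aside, the labelled atoms bear 0.32 e less charge at the transition state than at the reactant end of the path. Take 100 steps computed alike whose labelled atoms bear over 0.10 e less charge, signs aside, at the transition state: acetonitrile in the conductor-like model lowers the barrier in 31 of them, leaves it about the same in 36 and raises it in 33; this step is among the 36 with about the same barrier; in SMD acetonitrile lowers this step's barrier.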